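Start with what sits on the reacting atoms in the drawing: `[CH:1]#[N+:3][CH2-:7].CC(=O)N(C)[C:6](C)=[CH2:4]>>CC(=O)N(C)[C@:6]1(C)[CH:1]=[N:3][CH2:7][CH2:4]1`. The step drawn here, read from left to right, is a 1,3-dipolar cycloaddition of a nitrile ylide to an alkene. In the ylide, C1 carries a single hydrogen and a triple bond to N3, and C7 is a methylene end on N3. N3 bears the formal positive charge and C7 the formal negative one. The alkene is a terminal one: C4 is a bare methylene end with two hydrogens, and C6 carries a methyl group and an amide nitrogen, which in turn bears a methyl group and an acetyl group. The new bonds join the ends of the two molecules: C1-C6 forms at the substituted alkene carbon, and C7-C4 forms at the methylene end. C6-C4 drops to a single bond. The triple bond at C1 is drawn as a double bond to N3 in the product, and neither N3 nor C7 carries a formal charge there. The product is a five-membered ring of C1, N3, C7, C4 and C6, in which C6 is a stereocentre, drawn as one enantiomer. Barriers are heights above the separated molecules; nothing was optimised in a solvent model: the gas-phase geometries are kept, and the energy in such a model is computed on them as they are; all barriers rest on electronic energies from B3LYP-D3(BJ)/def2-SVP. This step has a barrier of 7.8 kcal/mol in the gas phase and one of 9.7 kcal/mol in a conductor-like polarizable continuum model of acetonitrile, a shift of +1.9 kcal/mol with the change of medium. Taking the 166 counted steps of the class together, this change of medium moves the barrier by +1.8 kcal/mol in the median; +0.8 kcal/mol to +2.7 kcal/mol covers eight of ten steps; this step is one of the counted; it lies within that span. For a further step that belongs to this class, its barrier in the gas phase plus 1.8 kcal/mol stands for the one in the conductor-like model of acetonitrile, plus or minus 1.0 kcal/mol, the span's greatest distance from the median; the margin is on the shift alone, not on how true the continuum model is; at 1.0 kcal/mol the margin is over half of the median's 1.8 kcal/mol: the rule says which way the barrier shifts rather than how far. With this step's own numbers the rule reads 7.8 kcal/mol plus 1.8 kcal/mol, or 9.6 kcal/mol; the calculation in the conductor-like model of acetonitrile gives 9.7 kcal/mol, so that 0.1 kcal/mol lies between the two, inside the margin; with nothing added the gap would be 1.9 kcal/mol.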